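Could you take me through this step, atom by atom?

Gladly, and we begin with the groups at the reacting atoms, read from the labelled drawing: `Clc1ccc(-c2cccc[n:9]2)cc1.C[C:3](=[O:4])[O:6][OH:1]>>Clc1ccc(-c2cccc[n+:9]2[O-:1])cc1.C[C:3]([OH:4])=[O:6]`. The step drawn here, read from left to right, is an oxidation of a pyridine at nitrogen to its N-oxide by a peracid.

On the left stand two molecules. One is built from two six-membered rings joined by one carbon-carbon bond, a pyridine ring and a benzene ring, and a chlorine stands on the benzene ring para to that link. In that molecule N9 is the ring nitrogen. It carries no hydrogen and no formal charge; one of its ring neighbours is a carbon with a hydrogen, and the other is the carbon that bears the chlorophenyl group. The second molecule is peracetic acid. Its carbonyl carbon C3 bears a methyl group, a double bond to O4 and a single bond to O6; O6 is joined to O1, and O1 ends the chain with H1.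

On the right stand two molecules as well. One is the chlorophenyl pyridine ring system with O1 on N9, where N9 carries a formal positive charge and O1 a formal negative charge. The other is acetic acid, in which C3 has a double bond to O6 and a single bond to O4, and O4 carries the former H1.

Two bonds are new: N9-O1 and H1-O4. Two are gone: O1-O6 and O1-H1. O1 leaves O6 and passes to N9, and H1 leaves O1 and passes to O4. At C3, C3-O4 drops to a single bond and O6-C3 rises to a double bond.

Each reaction energy is taken between the separate, relaxed molecules of the two sides; electronic energies in the gas phase are used throughout; only the level of the energy changes: the geometries are those of B3LYP-D3(BJ)/def2-SVP. This step's reaction energy is -23.5 kcal/mol at B3LYP-D3(BJ)/def2-SVP and -22.5 kcal/mol at B3LYP-D3(BJ)/def2-TZVP, a shift of +1.0 kcal/mol. Among the 58 steps counted for this class, the same change of level shifts the reaction energy by +0.9 kcal/mol in the median, by +0.8 kcal/mol to +1.5 kcal/mol in eight of ten; this step, one of those counted, lies inside that span. Given a further step of the class, the reaction energy at B3LYP-D3(BJ)/def2-TZVP is estimated as the one at B3LYP-D3(BJ)/def2-SVP plus 0.9 kcal/mol, give or take 0.6 kcal/mol, that span's farthest reach from its median; such a margin covers the move from one level to the other and says nothing of the error left at the second. Worked on this step, -23.5 kcal/mol plus 0.9 kcal/mol makes -22.6 kcal/mol, against -22.5 kcal/mol at B3LYP-D3(BJ)/def2-TZVP, 0.1 kcal/mol away, inside the margin.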